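`CC[N+:9](=[CH2:8])[O-:4].C[C:1]#[CH:5]`

Start with the bonds. C8-C5 forms. O4-C1 forms. Those are the two new bonds, and I read them straight off `CC[N+:9](=[CH2:8])[O-:4].C[C:1]#[CH:5]>>CC[N:9]1[CH2:8][CH:5]=[C:1](C)[O:4]1`.

Now the partners. One is `CC[N+:9](=[CH2:8])[O-:4]`. In it N9 carries a formal positive charge, O4 a formal negative charge, and C8 is a methylene end drawn with a double bond to N9. An ethyl group sits on N9. The other partner is `C[C:1]#[CH:5]`. C1 bears a methyl group, C5 bears a hydrogen, and a triple bond is drawn between them.

I connect the ends. C8 goes to C5, the carbon with the hydrogen. O4 goes to C1, the carbon with the methyl group. That closes a ring, and I count its members: O4, N9, C8, C5, C1. Five atoms. The product is `CC[N:9]1[CH2:8][CH:5]=[C:1](C)[O:4]1`.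

What else has to give way as drawn? C8-N9 drops to a single bond. C5-C1 drops to a double bond. The formal charges on N9 and O4 are gone in the product. The reacting atoms at the transition state form a ring of five atoms as well.

My questions are these. How does the path run, with or without a stop? Where on it does the transition state lie? How high is it? And where do the two new bonds stand at each end of the walk?

Two conventions, then I walk. For the bonds, by bond order is meant the Wiberg bond order in the IAO basis. For the energies, what follows is electronic energy at B3LYP-D3(BJ)/def2-SVP in the gas phase wherever nothing else is named, with each barrier counted from the complex of the two partners.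

I take the reactant end and look at the two gaps across the ring that is to close. 3% into the stretch of the path in which the bonds change, the electronic energy at B3LYP-D3(BJ)/def2-SVP in the gas phase stands at 6.6 kcal/mol above the complex of the two partners; C8-C5 is 2.63 Å long (bond order 0.06), O4-C1 is 2.53 Å long (0.06).

Is there a resting place between here and the product? In the calculation, the path runs in one stage.

Next I want the top of the path. Where is it? As computed, the transition state comes at 39% of the stretch of the path in which the bonds change. Read by the bonds, judged by how far the bond changes have come, the transition state is early.

How high is it? The optimised saddle point stands for a barrier of 15.6 kcal/mol in electronic energy above the complex of the two partners at B3LYP-D3(BJ)/def2-SVP in the gas phase. On the same geometry the second method yields a barrier of 18.5 kcal/mol in electronic energy above the complex of the two partners at ωB97M-V/def2-TZVP//B3LYP-D3(BJ)/def2-SVP in the gas phase.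

Each new bond has its own midpoint, and I note both. For the carbon-carbon bond, C8-C5 is half changed at 47% of the stretch of the path in which the bonds change. For the oxygen-carbon bond, O4-C1 is half changed at 59% of that stretch.

Now I move on toward the product side. I look at the same two distances again, at their bond orders, and at the sign of the energy. 75% into the stretch of the path in which the bonds change, the electronic energy at B3LYP-D3(BJ)/def2-SVP in the gas phase stands at 8.6 kcal/mol below the complex of the two partners; C8-C5 is 1.68 Å long (bond order 0.88), O4-C1 is 1.80 Å long (0.72).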